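In `CC(C(C)C)=[C:8]=[O:1]`, C8 is the central carbon of a ketene: it carries O1 by a double bond, and on its other side it is doubly bonded to a carbon that bears a methyl group and an isopropyl group. In `CO[C:9](C)=[C:6]=O`, C6 holds the same central position and carries an unlabelled oxygen, while C9 is the carbon next to it, bearing a methoxy group and a methyl group. Each molecule is therefore a chain of carbon, carbon and oxygen joined by two cumulated double bonds. The substituted end of that chain carries two carbon groups in one molecule, and a carbon group and an oxygen group in the other.

The product is `CO[C@:9]1(C)/[C:8](=C(\C)C(C)C)[O:1][C:6]1=O`. Its ring holds four atoms, and the path around it runs C9, C8, O1, C6 and back to C9. Setting the two sides of the reaction against each other gives the bookkeeping of the step. C9-C8 forms, joining the substituted carbon of one ketene to the central carbon of the other. C6-O1 forms, joining the central carbon of the ketene bearing the methoxy group to the oxygen of the other. C9-C6 drops to a single bond, and C8-O1 drops to a single bond. All four ring bonds are therefore bonds that change in this step.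

Other parts of the two molecules pass through unchanged. C6 keeps its oxygen as a carbonyl group outside the ring, which makes the ring a lactone. C8 keeps its double bond to the carbon with the methyl and isopropyl groups, and that bond now stands outside the ring. C9 keeps its methoxy and methyl groups and becomes a stereocentre. The drawing fixes one configuration at C9 and one geometry at the outer double bond. It gives neither the timing of the bond changes nor the height of the barrier.

Each number in a solvent rests on single points at the gas-phase geometries, in electronic energy at B3LYP-D3(BJ)/def2-SVP, and is set against the gas phase; the barrier is counted from the complex of the two partners; up to 0.5 kcal/mol counts as about the same. The calculation finds a barrier of 19.8 kcal/mol in the gas phase. The conductor-like model lowers the barrier by 0.7 kcal/mol in acetonitrile and lowers it by 0.4 kcal/mol in toluene: the second counts as about the same as in the gas phase. SMD lowers the barrier by 0.8 kcal/mol in acetonitrile and lowers it by 0.5 kcal/mol in toluene: the second counts as about the same as in the gas phase. The conductor-like model and SMD lie within 0.5 kcal/mol of each other in the barrier, for each solvent. By charge is meant the IAO charge. The labelled atoms are C8 and O1 of the ketene bearing the isopropyl group and C9 and C6 of the ketene bearing the methoxy group; at them C9-C8 and C6-O1 form, and C9-C6 and C8-O1 each drop to a single bond. The labelled atoms bear 0.16 e more charge, whatever its sign, at the transition state than at the reactant end of the path. Take the 2,962 steps computed alike whose labelled atoms bear over 0.10 e more charge, signs aside, at the transition state: in every 100 of them acetonitrile in the conductor-like model lowers the barrier in 71, leaves it about the same in 20 and raises it in 9; this step is among the 71 with the lower barrier; in SMD acetonitrile lowers this step's barrier.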